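Notes to self on the ring closure of `N[c:3]1[cH:9][cH:2][n:5]o1` to `N[C:3]12[CH:9]=[CH:2][N:5]1O2`. The forecaster thought at once of a bond closing across a ring. C3 and N5 both sit next to the ring oxygen in the five-membered ring, and the new bond C3-N5 forms between them. As drawn, nothing breaks. The product is a bicycle: C3, the oxygen and N5 make a three-membered ring, and C3, N5, C2 and C9 make a four-membered ring that keeps one double bond, between C2 and C9. The amino group stays on C3 throughout.

How the forecast went from there. The forecaster reasoned that closing this bond would cost the flat ring all of its special stabilisation. It reasoned that C3 and N5 would both have to leave planarity, and that two small rings would have to be built at a high price in energy. The forecaster judged that the amino group would give no help, and that it would only ride along while C3 pyramidalises. The lone pair on N5 was expected to need reorienting before any bonding could start. The forecaster concluded that the product should lie very high above the reactant, and that the barrier should therefore be very large. From the same argument it reasoned that the transition state would look like the product, with the C3 to N5 distance expected to be already contracted toward a normal single bond.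

Now the calculation, item by item. Geometry comes before energy. The reacting atoms C3 and N5 form a ring of three atoms with the bridging oxygen at the saddle point, and the path has a single stage. The optimised saddle point has C3-N5 at 1.79 Å at the transition state. For reference, the other end of the scale is C3-N5 at 1.47 Å at the product end of the path. On that distance, the blind forecast of 1.75 Å for C3-N5 at the transition state came out 0.04 Å too short, which counts as a hit.

Next question: how high is the climb? Convention for the energies: barriers are counted from the minimum at the reactant end of the path; unless something else is named they are given in electronic energy, in the gas phase, at B3LYP-D3(BJ)/def2-SVP. The calculation gives a barrier in electronic energy above the minimum at the reactant end of the path at B3LYP-D3(BJ)/def2-SVP in the gas phase that comes to 82.6 kcal/mol. The blind forecast of 80.0 kcal/mol for the barrier in electronic energy above the minimum at the reactant end of the path at B3LYP-D3(BJ)/def2-SVP in the gas phase came out 2.6 kcal/mol too low. The bicycle itself comes with a reaction energy in electronic energy between the minima at the two ends of the path at B3LYP-D3(BJ)/def2-SVP in the gas phase that comes to 74.5 kcal/mol.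

Then the electronic side of the saddle point. A definition for my later self: by bond order is meant the Wiberg bond order in the IAO basis, by charge the IAO charge. The polarisation of the two atoms that join can be read off their charges. The starting ring has C3 with a charge of 0.32 e at the reactant end of the path and N5 with a charge of -0.16 e. At the saddle point I find C3 with a charge of 0.46 e at the transition state and N5 with a charge of -0.31 e. The ring bonds there are C3-C9 with a bond order of 0.95, C2-C9 with a bond order of 1.77 and C2-N5 with a bond order of 1.13. The new bond shows up as C3-N5 with a bond order of 0.45, and C3-N5 has made 46% of its change in bond order. As to where on the path the saddle point sits, the blind forecast that the transition state would be late does not hold: the transition state is central.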